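`N#Cc1ccc([C:6]2=[C:3](C#N)[C:5](=[O:10])[C:1](=[O:2])[O:8]2)cc1`

The reactant is a five-membered ring of four carbons and one oxygen. C6 carries a phenyl ring that bears a cyano group, and C6 is doubly bonded to C3, which bears a second cyano group. Next to C3 stands C5, a carbonyl carbon with O10. Next to C5 stands C1, a carbonyl carbon with O2, and C1 is bonded through O8 back to C6. C1 thus stands between C5 and O8, and the drawing removes both of those ring bonds. The reaction as drawn is `N#Cc1ccc([C:6]2=[C:3](C#N)[C:5](=[O:10])[C:1](=[O:2])[O:8]2)cc1>>N#Cc1ccc([C:6]([C:3](C#N)=[C:5]=[O:10])=[O:8])cc1.[C-:1]#[O+:2]`. The step drawn here, read from left to right, is a loss of carbon monoxide from a furan-2,3-dione to an alpha-oxoketene.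

Two bonds break in this drawing, O8-C1 and C1-C5, and C1 leaves with O2 as carbon monoxide. C1-O2 rises to a triple bond, and O8-C6 rises to a double bond. C5-C3 rises to a double bond as well, and C3-C6 drops to a single bond. The ring has become an open chain, in which C3, C5 and O10 make up the ketene and C6 is a carbonyl carbon still carrying the phenyl ring.

How high is the saddle point between these two ends? Is that height a single figure, or does it change with the way it is quoted? And where, relative to the reactant, does the step end? Any answer needs a stated setting. The setting, unless another is named: electronic energy, ωB97M-V/def2-TZVP//B3LYP-D3(BJ)/def2-SVP, the gas phase, with a barrier measured from the reactant at its lowest located minimum. For the saddle point of this step, the calculation finds a barrier of 28.0 kcal/mol in electronic energy above the reactant at its lowest located minimum at ωB97M-V/def2-TZVP//B3LYP-D3(BJ)/def2-SVP in the gas phase.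

What becomes of that figure when the structures stay as they are and only the method for the energy changes? Level after level on the same structures (the saddle point and the minima on both sides, from B3LYP-D3(BJ)/def2-SVP), the barrier in electronic energy above the reactant at its lowest located minimum in the gas phase reads 31.5 kcal/mol at B3LYP-D3(BJ)/def2-SVP, 29.9 kcal/mol at B3LYP-D3(BJ)/6-31G(d), 38.2 kcal/mol at PBE0-D3(BJ)/def2-SVP and 28.0 kcal/mol at ωB97M-V/def2-TZVP. Set against the level that supplied the geometries, going from B3LYP-D3(BJ)/def2-SVP to B3LYP-D3(BJ)/6-31G(d)//B3LYP-D3(BJ)/def2-SVP, in electronic energy in the gas phase, lowers the barrier, counted from the reactant at its lowest located minimum, by 1.6 kcal/mol. With the same reference, going from B3LYP-D3(BJ)/def2-SVP to PBE0-D3(BJ)/def2-SVP//B3LYP-D3(BJ)/def2-SVP, in electronic energy in the gas phase, raises the barrier, counted from the reactant at its lowest located minimum, by 6.7 kcal/mol.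

And what of a surrounding solvent, treated as a continuum? For toluene, at B3LYP-D3(BJ)/def2-SVP, in electronic energy, a conductor-like polarizable continuum model of toluene in place of the gas phase raises the barrier, counted from the reactant at its lowest located minimum, by 1.3 kcal/mol. The second continuum treatment of toluene enters the same way: at B3LYP-D3(BJ)/def2-SVP, in electronic energy, the SMD (solvation model based on density) continuum model of toluene in place of the gas phase raises the barrier, counted from the reactant at its lowest located minimum, by 2.8 kcal/mol. For acetonitrile, at B3LYP-D3(BJ)/def2-SVP, in electronic energy, a conductor-like polarizable continuum model of acetonitrile in place of the gas phase raises the barrier, counted from the reactant at its lowest located minimum, by 2.6 kcal/mol. The second continuum treatment of acetonitrile completes the set: at B3LYP-D3(BJ)/def2-SVP, in electronic energy, the SMD (solvation model based on density) continuum model of acetonitrile in place of the gas phase raises the barrier, counted from the reactant at its lowest located minimum, by 4.3 kcal/mol.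

Where, then, does the step lead? The step has a 13.7 kcal/mol reaction energy in electronic energy between the minima at the two ends of the path at ωB97M-V/def2-TZVP//B3LYP-D3(BJ)/def2-SVP in the gas phase. The calculation also shows a 22.7 kcal/mol reaction energy in electronic energy between the minima at the two ends of the path at B3LYP-D3(BJ)/def2-SVP in the gas phase.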